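`[F:3][C:9][F:6].N#Cc1cccc([C:7]#[C:2]c2ccccc2)c1`

Note to self, structures first. In the alkyne, C7 carries the aryl ring with the cyano group and C2 carries the plain phenyl ring. C9 carries F3 and F6 and nothing else. The step as drawn: `[F:3][C:9][F:6].N#Cc1cccc([C:7]#[C:2]c2ccccc2)c1>>N#Cc1cccc([C:7]2=[C:2](c3ccccc3)[C@@:9]2([F:3])[F:6])c1`. As drawn, from left to right, this step is an addition of a singlet carbene to an alkyne (a cyclopropene forms). Two bonds form, C9-C7 and C9-C2. C7-C2 is drawn triple on the left and double on the right. The product as drawn has a three-membered ring.

What would one expect from the drawing alone? The forecaster reasoned that the two fluorines stabilise the carbene and make it a sluggish electrophile. Part of that stabilisation would have to be paid for at the transition state, so the step should keep a barrier above the complex. The forecaster thought the cyano group would pull electron density away from C7 and leave C2 the richer end, which is probably mistaken: an electron-withdrawing ring on C7 tends to leave the far carbon, C2, the poorer end. On the forecaster's premise, an electrophilic carbene should attack C2 first, so C9-C2 should form earlier than C9-C7. The forecaster reasoned that a stabilised carbene and an alkyne flanked by two aryl rings would give an early transition state, though the reason is mistaken: stabilising a carbene tends to make the transition state later, not earlier. The forecaster pictured a single stage through one transition state, with no hidden intermediate.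

Conventions for these notes: the level is B3LYP-D3(BJ)/def2-SVP in the gas phase and the energies are given in electronic energy, unless something else is named; a barrier is counted from the complex of the two partners. Likewise, the charges are IAO charges and the bond orders are of Wiberg's kind, in the IAO basis.

Now the path. Watch C9 against its two partners, C7 and C2. 26% into the stretch of the path in which the bonds change, the electronic energy at B3LYP-D3(BJ)/def2-SVP in the gas phase stands at 5.2 kcal/mol above the complex of the two partners; C9-C7 is 2.25 Å long (bond order 0.21), C9-C2 is 2.61 Å long (0.14).

Where does the transition state lie? The transition state lies at 34% of the stretch of the path in which the bonds change. The blind forecast that the transition state would be early holds: the two forming bonds have made 25% of their change in bond order at the transition state, on average: by that measure (under 40% early, over 60% late) it is early; where it lies on the way, in per cent of the stretch, is another measure.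

How high is the saddle? The calculation gives a 9.3 kcal/mol barrier in electronic energy above the complex of the two partners at ωB97M-V/def2-TZVP//B3LYP-D3(BJ)/def2-SVP in the gas phase. Beside it stands a 5.6 kcal/mol barrier in electronic energy above the complex of the two partners at B3LYP-D3(BJ)/def2-SVP in the gas phase. The blind forecast of 10.0 kcal/mol for the barrier in electronic energy above the complex of the two partners at B3LYP-D3(BJ)/def2-SVP in the gas phase was 4.4 kcal/mol too high.

Do C9-C7 and C9-C2 change together or one after the other? C9-C7 is half changed at 44% of the stretch of the path in which the bonds change, and C9-C2 is half changed at 64% of that stretch. The blind forecast that C9-C2 would change before C9-C7 along the path does not hold: along the path C9-C2 lags behind C9-C7.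

Next point, same pair of bonds, C9-C7 and C9-C2. 75% into the stretch of the path in which the bonds change, the electronic energy at B3LYP-D3(BJ)/def2-SVP in the gas phase stands at 9.3 kcal/mol below the complex of the two partners; C9-C7 is 1.47 Å long (bond order 0.99), C9-C2 is 2.03 Å long (0.57).

The point at 75% of that stretch is not the path's end: its energy stands 42.9 kcal/mol above the minimum at the product end of the path. The step has a reaction energy of -52.2 kcal/mol in electronic energy between the minima at the two ends of the path at B3LYP-D3(BJ)/def2-SVP in the gas phase.

How many stages does the path have? The blind forecast that the path would run in one stage holds: the path has a single stage.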